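Which bonds have to change in `C[CH:4](OC[C:6](O)=[O:3])[OH:5]>>C[C:4](OC[CH:6](O)[OH:3])=[O:5]`, and what correction does its barrier carry?

C6-H4 and O3-H5 have to be made; C4-H4 and O5-H5 have to be broken. The steps classed with this one are steps that start from one molecule, taken from two public data sets and computed anew; they share one pattern of bonds with it: a carbon-hydrogen bond forms, a hydrogen-oxygen bond forms, a carbon-hydrogen bond breaks, a hydrogen-oxygen bond breaks, a carbon-oxygen single bond becomes a double bond and a carbon-oxygen double bond becomes a single bond. Membership goes by the changing bonds and by which of them share an atom, not by what else the molecule bears; the largest member has 10 non-hydrogen atoms.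

Now look at what sits at the reacting atoms. In the reactant, C4 is a hemiacetal carbon: it bears a methyl group, H4, the hydroxyl oxygen O5 with its hydrogen H5, and an ether oxygen. That ether oxygen is joined to a methylene group, and the methylene carbon is joined to C6. C6 is the carbon of a carboxylic acid group, with a hydroxyl group on it and a double bond to O3. Each hydrogen changes its partner: H4 passes from C4 to C6, and H5 passes from O5 to O3. Meanwhile C4-O5 rises to a double bond and C6-O3 drops to a single bond. The product is an isomer of the reactant: C4 is now the carbonyl carbon of an ester, and C6 bears the former H4 and two hydroxyl groups. At the saddle point the reacting atoms C4, H4, C6, O3, H5 and O5 form a ring of six atoms.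

One level throughout, B3LYP-D3(BJ)/def2-SVP, geometries and harmonic frequencies included; 298.15 K, an ideal gas at 1 atm; in this class one molecule passes through the saddle point; each barrier is taken from the minimum at the reactant end of the path. From electronic to Gibbs free energy a barrier adds three changes: zero-point energy, thermal enthalpy, and entropy times minus the temperature. In free energy the barrier of this step reads 42.3 kcal/mol, in electronic energy 46.6 kcal/mol: they differ by the correction, -4.3 kcal/mol. The class is counted over 76 steps: their median correction is -3.2 kcal/mol, and four in five of them fall between -4.3 kcal/mol and -2.5 kcal/mol; the step told here lies at the lower end of that range. With 3.2 kcal/mol taken off, the electronic barrier met the barrier in free energy within 1.1 kcal/mol in at least four of five counted steps; the same serves for a further step of the class. Here: 46.6 kcal/mol less 3.2 kcal/mol leaves 43.4 kcal/mol, against 42.3 kcal/mol computed: 1.1 kcal/mol apart, inside the margin.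

How often such an estimate holds was counted on some computed cases of the class; for further cases it may hold less often.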